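The forecaster's first thought on seeing `Clc1n[c:9](cc(CO[C@@H](c2n(C)cnc2)c2ccc(C#N)c(c2)-c2c(C)cccc2)c1)[Cl:6].C[S-:4]>>c1c(cc(Cl)n[c:9]1[S:4]C)CO[C@H](c1cc(-c2c(cccc2)C)c(cc1)C#N)c1n(cnc1)C.[Cl-:6]` goes to the ring carbon that carries the departing chlorine. What happens here is an attack of an anion on a halogen-bearing aromatic carbon. The ring is a pyridine with a chlorine on each carbon next to the nitrogen. One of those carbons is C9, and the other keeps its chlorine in the product. One bond forms, C9-S4, and one breaks, C9-Cl6.

The forecaster reasoned that the ring nitrogen next to C9 could take up the negative charge of the attack. It thought the second ring chlorine would add further inductive pull. It judged the alkoxymethyl group a weak electronic influence. The forecaster thought the large remainder of the molecule would matter mainly by holding the anion through contacts with polarised hydrogens and the cyano-bearing ring. It judged the sulfur anion soft and fairly stabilised. With only one ring nitrogen and no nitro-type acceptor, a deep adduct seemed unlikely to the forecaster. It thought chloride a good leaving group. The forecaster pictured a transition state that should look like a shallow adduct. It expected C9-Cl6 to be stretched well beyond its normal length there. It expected C9-S4 to be somewhat longer than its final length. The forecaster thought the bare anion strongly reactive in the gas phase. It reasoned that the stabilisation of the anion beside the substrate would be partly lost as charge localised on the ring. It also judged thiolate a much weaker carbon nucleophile than an alkoxide. The forecaster reasoned its way from these points to a figure for the barrier.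

OrbMol v2 (a neural network potential) provided both energies and geometries. Values are gas-phase electronic energy, measured from the partners' complex. For this attack the calculation shows a barrier that comes to 8.7 kcal/mol. The blind guess of 16.0 kcal/mol for the barrier lay 7.3 kcal/mol too high. The whole step has a reaction energy that comes to -42.1 kcal/mol from start to end of the path, the products staying together as one complex. The barrier counts from a single arrangement and conformer of the partners, and a lower one is not ruled out.

Now the two bonds at the saddle point. GFN2-xTB provided charges and Wiberg bond orders. Side by side, the saddle point shows C9-S4 with a bond order of 0.22 at the saddle and C9-Cl6 with a bond order of 0.95. On the sulfur side, the optimised structures have C9-S4 of length 2.68 Å at the saddle point and C9-S4 measuring 1.77 Å at the end of the path. The blind forecast of 2.15 Å for C9-S4 at the transition state came out 0.53 Å too short. On the chlorine side, the computed structures have C9-Cl6 at 1.75 Å at the path's reactant end and C9-Cl6 measuring 1.76 Å in the transition structure. The guess of 2.05 Å for C9-Cl6 turned out 0.29 Å too long. The potential imitates ωB97M-V/def2-TZVPD. To agree with DFT on like steps, the energy of the saddle point was lowered by three tenths of a kcal/mol.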